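Two bonds have to break in `CC(=O)N(C)[C:4]1=[C:6](Cl)[C:1](=[O:10])[C:9](=[O:5])[O:2]1>>CC(=O)N(C)[C:4]([C:6](Cl)=[C:1]=[O:10])=[O:2].[C-:9]#[O+:5]`: O2-C9 and C9-C1. No new bond has to be made between atoms that were apart, but bonds already present have to change: O2-C4 rises to a double bond, C1-C6 rises to a double bond, C9-O5 rises to a triple bond, and C6-C4 drops to a single bond.

As drawn, from left to right, this step is a loss of carbon monoxide from a furan-2,3-dione to an alpha-oxoketene.

What exactly do the drawn structures tell us? The ring of the reactant has five atoms: O2, C4, C6, C1 and C9. C4 carries the nitrogen with its methyl and acetyl groups, C6 carries the chlorine, and C1 and C9 bear the carbonyl oxygens O10 and O5. Both breaking bonds meet at C9, so C9 departs with O5 as carbon monoxide. The other product keeps C6, C1 and O10 in a row as its ketene unit, and O2 stays on C4 as a carbonyl oxygen.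

Three things remain open. How high is the saddle point between these two sides? Where do the separate products lie? How far do those two numbers differ from level to level?

A careful reader asks first where the structures come from. The saddle point and the minima on both sides were optimised at B3LYP-D3(BJ)/def2-SVP, and every other level that appears is a single point on those geometries. The level is B3LYP-D3(BJ)/def2-SVP in the gas phase and the energies are given in electronic energy, unless something else is named; a barrier is counted from the reactant at its lowest located minimum.

The calculation places the saddle point at a 28.3 kcal/mol barrier in electronic energy above the reactant at its lowest located minimum at B3LYP-D3(BJ)/def2-SVP in the gas phase. For the two products it has a 21.4 kcal/mol reaction energy in electronic energy between the separate, relaxed molecules of the two sides at B3LYP-D3(BJ)/def2-SVP in the gas phase.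

Are these numbers the property of one level? That has to be tested, level by level. What does the first of the other levels assign to the same structures? On those geometries the saddle point stands at a 29.6 kcal/mol barrier in electronic energy above the reactant at its lowest located minimum at M06-2X/6-31G(d)//B3LYP-D3(BJ)/def2-SVP in the gas phase. The products come with a 19.4 kcal/mol reaction energy in electronic energy between the separate, relaxed molecules of the two sides at M06-2X/6-31G(d)//B3LYP-D3(BJ)/def2-SVP in the gas phase. Set against B3LYP-D3(BJ)/def2-SVP, M06-2X/6-31G(d)//B3LYP-D3(BJ)/def2-SVP raises the barrier, counted from the reactant at its lowest located minimum, by 1.3 kcal/mol, both in electronic energy in the gas phase.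

Does a second basis set with the same name in front change the account? The saddle point now stands at a 26.7 kcal/mol barrier in electronic energy above the reactant at its lowest located minimum at M06-2X/6-311+G(d,p)//B3LYP-D3(BJ)/def2-SVP in the gas phase. For the products the figure is a 13.4 kcal/mol reaction energy in electronic energy between the separate, relaxed molecules of the two sides at M06-2X/6-311+G(d,p)//B3LYP-D3(BJ)/def2-SVP in the gas phase. Set against B3LYP-D3(BJ)/def2-SVP, M06-2X/6-311+G(d,p)//B3LYP-D3(BJ)/def2-SVP lowers the barrier, counted from the reactant at its lowest located minimum, by 1.7 kcal/mol, both in electronic energy in the gas phase.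

What of another name altogether, on the basis set of the geometry's own level? A further single point on the same geometries yields a 32.5 kcal/mol barrier in electronic energy above the reactant at its lowest located minimum at ωB97X-D/def2-SVP//B3LYP-D3(BJ)/def2-SVP in the gas phase. The products carry a 21.5 kcal/mol reaction energy in electronic energy between the separate, relaxed molecules of the two sides at ωB97X-D/def2-SVP//B3LYP-D3(BJ)/def2-SVP in the gas phase. Set against B3LYP-D3(BJ)/def2-SVP, ωB97X-D/def2-SVP//B3LYP-D3(BJ)/def2-SVP raises the barrier, counted from the reactant at its lowest located minimum, by 4.2 kcal/mol, both in electronic energy in the gas phase.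

And with the basis set changed once again, what comes out? The saddle point has a 29.3 kcal/mol barrier in electronic energy above the reactant at its lowest located minimum at ωB97X-D/def2-TZVP//B3LYP-D3(BJ)/def2-SVP in the gas phase. The products have a 15.9 kcal/mol reaction energy in electronic energy between the separate, relaxed molecules of the two sides at ωB97X-D/def2-TZVP//B3LYP-D3(BJ)/def2-SVP in the gas phase. Set against B3LYP-D3(BJ)/def2-SVP, ωB97X-D/def2-TZVP//B3LYP-D3(BJ)/def2-SVP moves the barrier, counted from the reactant at its lowest located minimum, by 1.0 kcal/mol, which counts as about the same, both in electronic energy in the gas phase.

One level is still unheard. What does it put on the saddle point? On the same geometries it gives a 34.9 kcal/mol barrier in electronic energy above the reactant at its lowest located minimum at PBE0-D3(BJ)/def2-SVP//B3LYP-D3(BJ)/def2-SVP in the gas phase. For the products it gives a 29.5 kcal/mol reaction energy in electronic energy between the separate, relaxed molecules of the two sides at PBE0-D3(BJ)/def2-SVP//B3LYP-D3(BJ)/def2-SVP in the gas phase. Set against B3LYP-D3(BJ)/def2-SVP, PBE0-D3(BJ)/def2-SVP//B3LYP-D3(BJ)/def2-SVP raises the barrier, counted from the reactant at its lowest located minimum, by 6.6 kcal/mol, both in electronic energy in the gas phase.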